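Let me read the drawing. `CCC[C:4]#[N+:2][S-:6].c1coc([C:5]#[CH:9])n1>>CCC[c:4]1[n:2][s:6][c:5](-c2ncco2)[cH:9]1`

I take the left partner. C4 carries a propyl chain. C4 is triple-bonded to N2. N2 holds the plus charge and carries S6, which holds the minus charge. So the reacting atoms of this partner run C4, N2, S6, with S6 at the end of the row. Now the right partner. C5 and C9 are the two alkyne carbons. C9 carries a hydrogen and nothing else. C5 carries a ring. That ring is five-membered, with oxygen and nitrogen in it, and the alkyne is attached at the carbon between those two atoms.

As drawn, from left to right, this step is a 1,3-dipolar cycloaddition of a nitrile sulfide to an alkyne.

Now I compare the two sides. The product as drawn has a new five-membered ring. I walk round it: C4, N2, S6, C5, C9, and back to C4. Two bonds form to make that ring. C4-C9 forms on one side, joining the carbon with the propyl chain to the carbon with the hydrogen. S6-C5 forms on the other, joining sulfur to the carbon with the ring. C4-N2 and C9-C5 are both drawn triple on the left. The product has them as ring bonds.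

That leaves me three things to settle. Where on the path does the transition state lie? How high is it? And do the two new bonds change together or one after the other? I fix my terms before I walk the path. The level is B3LYP-D3(BJ)/def2-SVP in the gas phase and the energies are given in electronic energy, unless something else is named; a barrier is counted from the complex of the two partners. The bond orders are of Wiberg's kind, in the IAO basis.

I start with the two gaps that have to close, C4 to C9 and S6 to C5. 2% into the stretch of the path in which the bonds change, the electronic energy at B3LYP-D3(BJ)/def2-SVP in the gas phase stands at 12.2 kcal/mol above the complex of the two partners; C4-C9 is 2.73 Å long (bond order 0.05), S6-C5 is 2.89 Å long (0.08).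

Now I look for the top of the climb. The transition state lies at 23% of the stretch of the path in which the bonds change. What do the two gaps look like at that spot? 23% into the stretch of the path in which the bonds change, the electronic energy at B3LYP-D3(BJ)/def2-SVP in the gas phase stands at 14.2 kcal/mol above the complex of the two partners; C4-C9 is 2.42 Å long (bond order 0.18), S6-C5 is 2.70 Å long (0.19).

How high is that top? The calculation gives a barrier of 14.2 kcal/mol in electronic energy above the complex of the two partners at B3LYP-D3(BJ)/def2-SVP in the gas phase. Right beside it I set a barrier of 16.7 kcal/mol in electronic energy above the complex of the two partners at ωB97M-V/def2-TZVP//B3LYP-D3(BJ)/def2-SVP in the gas phase.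

How far have the bond changes come at that spot? Judged by how far the bond changes have come, the transition state is early. Which of the two new bonds has come further there? S6-C5 and C4-C9 are about equally far along at the transition state.

Now the order over the whole stretch. Along the path the bonds change in one stage. I take each new bond on its own. C4-C9 is half changed at 49% of the stretch of the path in which the bonds change. S6-C5 is half changed at 52% of that stretch.

I go on to the last point of the stretch that I look at, with the same two bonds in view. 98% into the stretch of the path in which the bonds change, the electronic energy at B3LYP-D3(BJ)/def2-SVP in the gas phase stands at 61.2 kcal/mol below the complex of the two partners; C4-C9 is 1.47 Å long (bond order 1.20), S6-C5 is 1.88 Å long (1.07).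

At 98% of that stretch the path is not yet at its end: the energy there lies 13.9 kcal/mol above the minimum at the product end of the path. The step comes with a -75.1 kcal/mol reaction energy in electronic energy between the minima at the two ends of the path at B3LYP-D3(BJ)/def2-SVP in the gas phase.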